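Let me look at what is drawn. The dipole is `O=C1CC[N+:2](=[CH2:3])[N-:5]1`. The alkene is `C[C:9]([N+](=O)[O-])=[CH2:4]`. The dipole is a five-membered ring with a carbonyl group in it. N2 carries the positive charge and a double bond to the methylene C3. N5 carries the negative charge and sits next to the carbonyl carbon. On the alkene, C9 bears a nitro group and a methyl group. C4 is a methylene end with nothing else on it.

Two bonds must form on every path, one at each end of the dipole. I can pair the ends in two ways. One pairing makes C3-C9 and N5-C4. C9 then sits on a carbon, and the name is substituted carbon at carbon. The whole change is `O=C1CC[N+:2](=[CH2:3])[N-:5]1.C[C:9]([N+](=O)[O-])=[CH2:4]>>C[C@:9]1([N+](=O)[O-])[CH2:3][N:2]2CCC(=O)[N:5]2[CH2:4]1`. The other pairing makes C3-C4 and N5-C9. C9 then sits on a nitrogen, and the name is substituted carbon at nitrogen. The endo form of that pairing closes to `C[C@:9]1([N+](=O)[O-])[CH2:4][CH2:3][N:2]2CCC(=O)[N:5]21`. In both pairings C3-N2 and C4-C9 each drop to a single bond. Each pairing comes in an endo and an exo form, with the nitro group as the reference. That makes four paths.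

The forecaster reasoned that C3 would act as the electrophilic end of the dipole and N5 as the nucleophilic end. It reasoned that the nitro group would make C4 the electrophilic end of the alkene. A charge-matched pairing would then join N5 to C4 and C3 to C9. The forecaster argued that the reverse pairing would be electronically mismatched. It thought that a quaternary carbon on the ring nitrogen beside the carbonyl would make matters worse. Both nitrogen paths should lie above both carbon paths. The forecaster expected that an endo nitro group would gain favourable contact with the dipole framework. Endo should then lie below exo in the carbon pairing. The forecaster thought that endo would compound the trouble at the quaternary carbon in the nitrogen pairing, so exo should be the lower of those two.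

Here the level is ωB97M-V/def2-TZVP//B3LYP-D3(BJ)/def2-SVP in the gas phase, energies are told in electronic energy and a barrier is measured from the separated molecules, save where something else is named. The blind forecast that the barriers would rise in the order the endo substituted carbon at carbon path, the exo substituted carbon at carbon path, the exo substituted carbon at nitrogen path and the endo substituted carbon at nitrogen path does not hold: in rising order of the barrier in electronic energy above the separated molecules at ωB97M-V/def2-TZVP//B3LYP-D3(BJ)/def2-SVP in the gas phase: the endo substituted carbon at carbon path, 2.9 kcal/mol, and the endo substituted carbon at nitrogen path, 2.9 kcal/mol, about the same; the exo substituted carbon at nitrogen path, 5.9 kcal/mol, and the exo substituted carbon at carbon path, 6.5 kcal/mol, about the same.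

Now I walk each path to its saddle point. By bond order is meant the Wiberg bond order in the IAO basis, at B3LYP-D3(BJ)/def2-SVP.

I start with the endo substituted carbon at carbon path. The optimised structure has C3-C9 at 2.42 Å and N5-C4 at 1.91 Å at the transition state of the endo substituted carbon at carbon path. N5-C4 is further along than C3-C9 at the transition state of the endo substituted carbon at carbon path. On average the two forming bonds stand at 36% of their change in bond order at the transition state of the endo substituted carbon at carbon path. I note a synchronicity of 0.65 at the transition state of the endo substituted carbon at carbon path.

Then the exo form of the same pairing. The saddle point shows C3-C9 at 2.42 Å and N5-C4 at 1.93 Å at the transition state of the exo substituted carbon at carbon path. At the transition state of the exo substituted carbon at carbon path, N5-C4 is further along than C3-C9. On average the two forming bonds stand at 36% of their change in bond order at the transition state of the exo substituted carbon at carbon path. I note a synchronicity of 0.70 at the transition state of the exo substituted carbon at carbon path.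

Now the other pairing, endo form. In the calculation I find C3-C4 at 2.06 Å and N5-C9 at 2.45 Å at the transition state of the endo substituted carbon at nitrogen path. At the transition state of the endo substituted carbon at nitrogen path, N5-C9 is less advanced than C3-C4. On average the two forming bonds stand at 32% of their change in bond order at the transition state of the endo substituted carbon at nitrogen path. I note a synchronicity of 0.56 at the transition state of the endo substituted carbon at nitrogen path.

Last, its exo form. Here I read C3-C4 at 2.07 Å and N5-C9 at 2.41 Å at the transition state of the exo substituted carbon at nitrogen path. At the transition state of the exo substituted carbon at nitrogen path, N5-C9 is less advanced than C3-C4. On average the two forming bonds stand at 33% of their change in bond order at the transition state of the exo substituted carbon at nitrogen path. I note a synchronicity of 0.63 at the transition state of the exo substituted carbon at nitrogen path.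

Where do the four saddle points stand on their paths? The transition state is early in all four paths.

Next, the two sides of each reaction. In rising order of the reaction energy in electronic energy between the separate, relaxed molecules of the two sides at ωB97M-V/def2-TZVP//B3LYP-D3(BJ)/def2-SVP in the gas phase: the endo substituted carbon at nitrogen path, -48.4 kcal/mol, and the exo substituted carbon at nitrogen path, -48.4 kcal/mol, about the same; the endo substituted carbon at carbon path, -44.4 kcal/mol, and the exo substituted carbon at carbon path, -44.4 kcal/mol, about the same.

Back to the barriers, set side by side. I take the endo form of the nitrogen pairing as my reference. The barrier in electronic energy above the separated molecules at ωB97M-V/def2-TZVP//B3LYP-D3(BJ)/def2-SVP in the gas phase of the endo substituted carbon at nitrogen path lies 3.0 kcal/mol below that of the exo substituted carbon at nitrogen path. The barrier in electronic energy above the separated molecules at ωB97M-V/def2-TZVP//B3LYP-D3(BJ)/def2-SVP in the gas phase of the endo substituted carbon at nitrogen path lies 3.6 kcal/mol below that of the exo substituted carbon at carbon path. Across the series I count a range of 3.6 kcal/mol between the lowest and the highest value of the barrier in electronic energy above the separated molecules at ωB97M-V/def2-TZVP//B3LYP-D3(BJ)/def2-SVP in the gas phase in the series.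

One comparison remains, the two endo forms. The barrier in electronic energy above the separated molecules at ωB97M-V/def2-TZVP//B3LYP-D3(BJ)/def2-SVP in the gas phase of the endo substituted carbon at nitrogen path and that of the endo substituted carbon at carbon path lie 0.0 kcal/mol apart, which counts as about the same. The endo substituted carbon at nitrogen path and the endo substituted carbon at carbon path lie too close to name a winner.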